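Two paths leave one kind of starting structure, a four-membered ring of one oxygen and three carbons, and they part in the geometry of the alkene that comes out. On the E-alkene path the ring is `CC(C)(C)[C@@H:4]1[CH:2]=[C:9](C)[O:6]1`, on the Z-alkene path `CC(C)(C)[C@H:4]1[CH:2]=[C:9](C)[O:6]1`; the two drawings are mirror images at C4, the ring carbon that carries the tert-butyl group and one hydrogen. The hand drawn is arbitrary, and either enantiomer can take either path. C2 carries one hydrogen and is joined by the drawn double bond to C9. C9 carries a methyl group, and O6 links C9 to C4.

The E-alkene path is written out in full as `CC(C)(C)[C@@H:4]1[CH:2]=[C:9](C)[O:6]1>>CC(C)(C)/[CH:4]=[CH:2]/[C:9](C)=[O:6]`, the Z-alkene path as `CC(C)(C)[C@H:4]1[CH:2]=[C:9](C)[O:6]1>>CC(C)(C)/[CH:4]=[CH:2]\[C:9](C)=[O:6]`. The same four bonds change in each. O6-C4 breaks. O6-C9 rises to a double bond, C2-C4 rises to a double bond, and C9-C2 drops to a single bond. The atoms stay in one chain, C4, C2, C9, O6, and C9 ends as the carbonyl carbon of an acetyl group. No hydrogen moves. The products are the E-alkene `C[C:9](=[O:6])/[CH:2]=[CH:4]/C(C)(C)C` and the Z-alkene `C[C:9](=[O:6])/[CH:2]=[CH:4]\C(C)(C)C`, which differ in the arrangement of the acetyl and tert-butyl groups about C2-C4.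

Three questions stay open. Where along each path does the transition state stand? How high is each barrier? And what, at the transition state, separates the two paths?

Before the saddle points are compared, a word on the terms: charges are IAO charges and bond orders are Wiberg bond orders in the IAO basis, at B3LYP-D3(BJ)/def2-SVP. Each path now runs from its ring to its saddle point. On the position of that point, the transition state is central in both paths.

Heights come next. Throughout, barriers are counted from the reactant at its lowest located minimum; unless something else is named they are given in electronic energy, in the gas phase, at ωB97M-V/def2-TZVP//B3LYP-D3(BJ)/def2-SVP. Taking the two saddle points in turn, from the E-alkene path to the Z-alkene path the barrier in electronic energy above the reactant at its lowest located minimum at ωB97M-V/def2-TZVP//B3LYP-D3(BJ)/def2-SVP in the gas phase goes up by 4.6 kcal/mol, from 26.9 kcal/mol to 31.5 kcal/mol. With these two barriers in place, the E-alkene path is favoured over the Z-alkene path, of the paths computed.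

What, then, can be compared at the two saddle points? O6-C4 is the one bond of the four that breaks, so its progress is the measure to look at, and its two atoms O6 and C4 are the places to read the charge. On these three quantities, the two paths are about the same in the share of its change in bond order that O6-C4 has made, the charge on O6 and the charge on C4, all at the transition state.

The other end of each path remains: what is the energy of each alkene against its ring? The reaction energy in electronic energy between the separate, relaxed molecules of the two sides at ωB97M-V/def2-TZVP//B3LYP-D3(BJ)/def2-SVP in the gas phase on the E-alkene path, -22.7 kcal/mol, is lower than that on the Z-alkene path, -17.3 kcal/mol.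

One further look goes to the level that supplied the geometries. There, the barrier in electronic energy above the reactant at its lowest located minimum at B3LYP-D3(BJ)/def2-SVP in the gas phase on the E-alkene path, 24.4 kcal/mol, is lower than that on the Z-alkene path, 28.5 kcal/mol.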